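Let us read this case from the drawing, and you can keep the labelled reaction in view: `[H]/N=[C:5]1/[C:7](C)=N[CH:3]=[CH:9]1>>C[C:7]1=N[CH:3]1[CH:9]=[C:5]=N`. Look at the reactant `[H]/N=[C:5]1/[C:7](C)=N[CH:3]=[CH:9]1`. It is a ring of five atoms, four carbons and one nitrogen. What sits on the reacting atoms? C5 carries an imine nitrogen outside the ring, with its hydrogen. C7, next to C5, carries a methyl group and is doubly bonded to the ring nitrogen. That nitrogen is joined to C3, and C3 is doubly bonded to C9, which leads back to C5.

Now look at the product `C[C:7]1=N[CH:3]1[CH:9]=[C:5]=N`. What has happened to the connections? C7-C3 forms, so C7, the ring nitrogen and C3 now make a ring of three atoms. C7-C5 breaks, so C5 leaves the ring and ends up in a side chain. In that chain C3-C9 drops to a single bond and C5-C9 rises to a double bond, with C5 still doubly bonded to its nitrogen. At the saddle point the reacting atoms C7, C3, C9 and C5 form a ring of four atoms.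

The saddle point and the minima on both sides of it were optimised at B3LYP-D3(BJ)/def2-SVP; each other level is a single point on those structures. Two things are open. How high is the barrier of this step? And how does the number differ when you go to another level?

You need a convention for the energies: barriers are counted from the minimum at the reactant end of the path; unless something else is named they are given in electronic energy, in the gas phase, at B3LYP-D3(BJ)/def2-SVP.

Take the shifts one level after another. What does the dispersion term do? Here, at B3LYP-D3(BJ)/def2-SVP, in electronic energy, the D3(BJ) dispersion term moves the barrier, counted from the minimum at the reactant end of the path, by 0.3 kcal/mol, which counts as about the same. Next comes another level with another basis set: set against B3LYP-D3(BJ)/def2-SVP, M06-2X/def2-TZVP//B3LYP-D3(BJ)/def2-SVP lowers the barrier, counted from the minimum at the reactant end of the path, by 1.8 kcal/mol, both in electronic energy in the gas phase. And the last level? For that one, set against B3LYP-D3(BJ)/def2-SVP, ωB97M-V/def2-TZVP//B3LYP-D3(BJ)/def2-SVP moves the barrier, counted from the minimum at the reactant end of the path, by 0.3 kcal/mol, which counts as about the same, both in electronic energy in the gas phase.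

Now the barriers themselves, in the same order. For the ring contraction the calculation finds a barrier of 85.3 kcal/mol in electronic energy above the minimum at the reactant end of the path at B3LYP-D3(BJ)/def2-SVP in the gas phase. With the dispersion term left out you get a barrier of 85.0 kcal/mol in electronic energy above the minimum at the reactant end of the path at B3LYP/def2-SVP//B3LYP-D3(BJ)/def2-SVP in the gas phase. The next single point yields a barrier of 83.6 kcal/mol in electronic energy above the minimum at the reactant end of the path at M06-2X/def2-TZVP//B3LYP-D3(BJ)/def2-SVP in the gas phase. The last single point comes out as a barrier of 85.7 kcal/mol in electronic energy above the minimum at the reactant end of the path at ωB97M-V/def2-TZVP//B3LYP-D3(BJ)/def2-SVP in the gas phase.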